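`C[N:6]1[C:1](=[O:2])[C:3](=O)[C:8](Cl)=[C:5]1c1cc(F)cc(F)c1`

N6 carries a methyl group and is bonded to C1, which bears the carbonyl oxygen O2. Beside C1 stands C3 with a carbonyl oxygen of its own. C8 carries a chlorine atom, and C5 carries a difluorophenyl group. C3 is bonded to C8, C8 to C5, and C5 back to N6. The reactant is a five-membered ring, `CN1C(=O)C(=O)C(Cl)=C1c1cc(F)cc(F)c1`. As drawn, the step runs `C[N:6]1[C:1](=[O:2])[C:3](=O)[C:8](Cl)=[C:5]1c1cc(F)cc(F)c1>>C/[N:6]=[C:5](\c1cc(F)cc(F)c1)[C:8](Cl)=[C:3]=O.[C-:1]#[O+:2]`.

As drawn, from left to right, this step is a loss of carbon monoxide from a pyrrole-2,3-dione to an imidoylketene.

Two bonds break, N6-C1 and C1-C3. C1 departs with O2 as `[C-]#[O+]`, and the open chain `C/[N:6]=[C:5](/[C:8](Cl)=[C:3]=O)c1cc(F)cc(F)c1` remains, with C3 keeping its oxygen. Along that chain N6-C5 rises to a double bond, C3-C8 rises to a double bond, and C8-C5 drops to a single bond.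

What could one expect from these structures? The forecaster reasoned that C1-C3 would be weak as a bond between two adjacent carbonyl carbons. The forecaster thought that N6-C1 would be the stiffer bond. So C1-C3 should stretch and break first, and N6-C1 should give way only then. The path should therefore run in two stages over a single transition state. The forecaster judged that the transition state would be central, with C1-C3 largely gone and N6-C1 still intact. The forecaster argued that the strong triple bond of the departing carbon monoxide would hold the barrier down.

What follows is electronic energy at B3LYP-D3(BJ)/def2-SVP in the gas phase wherever nothing else is named, with each barrier counted from the minimum at the reactant end of the path. Also, by bond order is meant the Wiberg bond order in the IAO basis. The calculation lets one look at C1, which holds both breaking bonds. 3% into the stretch of the path in which the bonds change, the electronic energy at B3LYP-D3(BJ)/def2-SVP in the gas phase stands at 11.3 kcal/mol above the minimum at the reactant end of the path; N6-C1 is 1.42 Å long (bond order 1.07), C1-C3 is 1.71 Å long (0.78).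

Do the two bonds change together or one after the other? N6-C1 reaches half of its change at 36% of the stretch of the path in which the bonds change, and C1-C3 reaches half of its change at 43% of that stretch. The blind forecast that C1-C3 would change before N6-C1 along the path meets numbers that point both ways: C1-C3 is the more stretched early on, but the halfway points lean against the forecast and put N6-C1 ahead, though not by enough on every measure for a firm call. On the shape of the path, the forecast that the path would run in two stages does not hold: the path has a single stage.

Where does the transition state lie? The transition state comes at 61% of the stretch of the path in which the bonds change. The blind forecast that the transition state would be central does not hold: judged by how far the bond changes have come at the transition state, 76% on average (under 40% early, over 60% late), the transition state is late; the per cent of the stretch says where it lies on the way, which is another measure.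

The same two bonds at C1 come next. 61% into the stretch of the path in which the bonds change, the electronic energy at B3LYP-D3(BJ)/def2-SVP in the gas phase stands at 49.9 kcal/mol above the minimum at the reactant end of the path; N6-C1 is 2.16 Å long (bond order 0.26), C1-C3 is 2.29 Å long (0.22). This point is the transition state, so the forecast that N6-C1 would still be intact there does not hold. The point at 61% of that stretch is not the path's end: its energy stands 7.8 kcal/mol above the minimum at the product end of the path. The calculation gives a reaction energy in electronic energy between the minima at the two ends of the path at B3LYP-D3(BJ)/def2-SVP in the gas phase that comes to 42.1 kcal/mol.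

How high is the barrier? The calculation gives a barrier of 46.9 kcal/mol in electronic energy above the minimum at the reactant end of the path at ωB97M-V/def2-TZVP//B3LYP-D3(BJ)/def2-SVP in the gas phase. Beside it stands a barrier of 49.9 kcal/mol in electronic energy above the minimum at the reactant end of the path at B3LYP-D3(BJ)/def2-SVP in the gas phase. The blind forecast of 38.0 kcal/mol for the barrier in electronic energy above the minimum at the reactant end of the path at B3LYP-D3(BJ)/def2-SVP in the gas phase lies 11.9 kcal/mol under the calculated value. This step's reaction energy is better taken from ωB97M-V/def2-TZVP, which on the same geometries gives +33.2 kcal/mol.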